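Student: How high is the barrier of this cycloaddition, and how does the number depend on the level at which it is evaluated?

Tutor: Let us begin with the two molecules as drawn. The diene `O=[N+]([O-])/[CH:2]=[CH:8]/[CH:9]=[CH2:7]` is a chain of four carbon atoms, C2, C8, C9 and C7. A nitro group sits on C2, at one end of the chain, while C7 at the other end is an unsubstituted methylene carbon. The partner `O=C[CH:1]=[CH2:5]` has one carbon-carbon double bond, C1-C5. The aldehyde group sits on C1, and C5 is again a plain methylene end.

Now look at the product `O=C[C@H:1]1[CH2:7][CH:9]=[CH:8][C@H:2]([N+](=O)[O-])[CH2:5]1`. C7-C1 forms and C2-C5 forms, so a six-membered carbon ring closes. Within the old diene, C7-C9 drops to a single bond and C8-C2 drops to a single bond, while C9-C8 rises to a double bond. C1-C5 drops to a single bond as well. The carbon that bears the nitro group is joined to the methylene end of the partner, and the carbon that bears the aldehyde group is joined to the methylene end of the diene.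

At the saddle point the reacting atoms form a ring of six atoms, with the diene s-cis and the approach exo. That saddle point and the minima on both sides of it were optimised at B3LYP-D3(BJ)/def2-SVP in the gas phase. Every other level named below is a single point on those geometries.

What does the climb cost, and what does the ring closure give back? To speak of energies we need a convention: barriers are counted from the separated molecules; unless something else is named they are given in electronic energy, in the gas phase, at B3LYP-D3(BJ)/def2-SVP. At the geometry's own level the cycloaddition has a barrier in electronic energy above the separated molecules at B3LYP-D3(BJ)/def2-SVP in the gas phase that comes to 11.0 kcal/mol. For the whole step the computation yields a reaction energy of -45.4 kcal/mol in electronic energy between the separate, relaxed molecules of the two sides at B3LYP-D3(BJ)/def2-SVP in the gas phase.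

What comes out when the basis set alone is exchanged? The single points then show a barrier in electronic energy above the separated molecules at B3LYP-D3(BJ)/def2-TZVP//B3LYP-D3(BJ)/def2-SVP in the gas phase that comes to 15.5 kcal/mol. Against the starting level, in electronic energy in the gas phase, the change from B3LYP-D3(BJ)/def2-SVP to B3LYP-D3(BJ)/def2-TZVP//B3LYP-D3(BJ)/def2-SVP raises the barrier, counted from the separated molecules, by 4.4 kcal/mol. The accompanying result is a reaction energy of -36.6 kcal/mol in electronic energy between the separate, relaxed molecules of the two sides at B3LYP-D3(BJ)/def2-TZVP//B3LYP-D3(BJ)/def2-SVP in the gas phase.

Next, which number belongs to another functional with that same basis set? Here we find a barrier in electronic energy above the separated molecules at M06-2X/def2-TZVP//B3LYP-D3(BJ)/def2-SVP in the gas phase that comes to 16.8 kcal/mol. As for the difference, in electronic energy in the gas phase, the change from B3LYP-D3(BJ)/def2-SVP to M06-2X/def2-TZVP//B3LYP-D3(BJ)/def2-SVP raises the barrier, counted from the separated molecules, by 5.7 kcal/mol. Beside it stands a reaction energy of -45.0 kcal/mol in electronic energy between the separate, relaxed molecules of the two sides at M06-2X/def2-TZVP//B3LYP-D3(BJ)/def2-SVP in the gas phase.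

And the remaining level? It has a barrier in electronic energy above the separated molecules at ωB97X-D/6-311+G(d,p)//B3LYP-D3(BJ)/def2-SVP in the gas phase that comes to 17.4 kcal/mol. With it comes a reaction energy of -47.6 kcal/mol in electronic energy between the separate, relaxed molecules of the two sides at ωB97X-D/6-311+G(d,p)//B3LYP-D3(BJ)/def2-SVP in the gas phase. Set against the geometry's own level, in electronic energy in the gas phase, the change from B3LYP-D3(BJ)/def2-SVP to ωB97X-D/6-311+G(d,p)//B3LYP-D3(BJ)/def2-SVP raises the barrier, counted from the separated molecules, by 6.4 kcal/mol.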